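The question: for the step `FC(F)(F)[C@H:4]1[CH2:8][C@H:6]2[CH:1]=[CH:3][C@@H:9]1[CH:10]=[CH:7]2>>FC(F)(F)[CH:4]=[CH2:8].[cH:6]1[cH:1][cH:3][cH:9][cH:10][cH:7]1`, which bonds change, where does the transition state lie, and how high is the barrier?

As drawn, the trifluoromethyl group sits on C4, which also carries one hydrogen and is bonded to C8 and to the bridgehead C9. C8 is a methylene, bonded to C4 and to the other bridgehead, C6. Each bridgehead carries one hydrogen. Two further bridges of two carbons each link C6 and C9. In one, C1 and C3 are joined by a double bond, with C1 on C6 and C3 on C9. In the other, C7 and C10 are joined by a double bond, with C7 on C6 and C10 on C9. Two bonds break: C6-C8 and C9-C4. C4-C8 rises to a double bond, and this gives the alkene `C=CC(F)(F)F`, which keeps the trifluoromethyl group. The carbons C6, C1, C3, C9, C10 and C7 stay linked in their ring and become benzene, `c1ccccc1`.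

As drawn, from left to right, this step is a retro-Diels-Alder loss of an alkene from a bicyclooctadiene to an arene.

From the structures alone, a forecaster would start from the benzene ring that has to appear. The forecaster reasoned that this gain would make the step release much energy, so the transition state should come early. The forecaster expected a saddle point close to the reactant, with both breaking bonds stretched but short of rupture. It reasoned that the substituted carbon C4 would let go more readily than the plain methylene C8. The forecaster expected C9-C4 to lengthen ahead of C6-C8 and to lead the motion. The substituent should perturb the step only weakly, and the path should stay a single stage through one saddle point with no intermediate. The forecaster reasoned that the barrier would be lowered by the pull of benzene formation and by the substituent's weakening of C9-C4.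

The calculation now takes over, and the two breaking bonds are the ones to follow along the path. Bond orders are Wiberg bond orders in the IAO basis. What follows is electronic energy at B3LYP-D3(BJ)/def2-SVP in the gas phase wherever nothing else is named, with each barrier counted from the minimum at the reactant end of the path.

On the way up, the lengths and bond orders of the pair are what to read.

At 24% of the stretch of the path in which the bonds change the electronic energy at B3LYP-D3(BJ)/def2-SVP in the gas phase is 22.4 kcal/mol above the minimum at the reactant end of the path, with C6-C8 at 1.86 Å (bond order 0.75), C9-C4 at 1.97 Å (0.68).

Where does the transition state lie? The transition state lies at 43% of the stretch of the path in which the bonds change. How high is it? The calculation puts the step at a 28.3 kcal/mol barrier in electronic energy above the minimum at the reactant end of the path at B3LYP-D3(BJ)/def2-SVP in the gas phase. Beside it stands a 35.1 kcal/mol barrier in electronic energy above the minimum at the reactant end of the path at ωB97M-V/def2-TZVP//B3LYP-D3(BJ)/def2-SVP in the gas phase. As to the height, the blind forecast of 34.0 kcal/mol for the barrier in electronic energy above the minimum at the reactant end of the path at B3LYP-D3(BJ)/def2-SVP in the gas phase came out 5.7 kcal/mol too high. The blind forecast that the transition state would be early does not hold: judged by how far the bond changes have come, the transition state is central.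

How do the two breaking bonds stand to each other along the path? C6-C8 is half changed at 45% of the stretch of the path in which the bonds change, and C9-C4 is half changed at 42% of that stretch. C9-C4 and C6-C8 are about equally far along at the transition state. Concerning the sequence, the blind forecast that C9-C4 would change before C6-C8 along the path stays open: the calculation does not settle it. The forecast that the path would run in one stage holds: along the path the bonds change in one stage.

Past the saddle point, the same pair of bonds is the thing to read once more, now on the way down.

At 96% of the stretch of the path in which the bonds change the electronic energy at B3LYP-D3(BJ)/def2-SVP in the gas phase is 8.3 kcal/mol above the minimum at the reactant end of the path, with C6-C8 at 2.57 Å (bond order 0.06), C9-C4 at 2.62 Å (0.05). The point at 96% of that stretch is not the path's end: its energy stands 15.2 kcal/mol above the minimum at the product end of the path. The step as a whole has a -6.9 kcal/mol reaction energy in electronic energy between the minima at the two ends of the path at B3LYP-D3(BJ)/def2-SVP in the gas phase.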